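`CC(C)CC(C)(C)[S@H+:6][SiH2-:1]>>CC(C)CC(C)(C)[S:6][SiH3:1]`

`CC(C)(c1ccc(F)cc1)[S@H+:6][SiH2-:1]>>CC(C)(c1ccc(F)cc1)[S:6][SiH3:1]`

As drawn, from left to right, either reaction is a shift of a hydrogen from sulfur to silicon in the Lewis adduct of a silylene with a single thiol molecule, the second half of the insertion into the S-H bond, computed in the gas phase.

One group is swapped between these two structures: where the isobutyl member has an isobutyl group, the 4-fluorophenyl member has a benzene ring with fluorine on the ring carbon opposite the point of attachment. In each member, that group hangs on a carbon that also bears two methyl groups and is bonded to sulfur S6. It sits next to a reacting atom, then, and on no atom that gains or loses a bond. Each starting molecule has S6 bound to the silicon Si1. As drawn, S6 carries a positive charge and the hydrogen H6, while Si1 carries a negative charge and two further hydrogens. The reacting atoms are the same three in both members. H6 passes from S6 to Si1: the S6-H6 bond breaks and the Si1-H6 bond forms, in the same step. Sulfur and silicon stay joined, and Si1-S6 is drawn as a single bond at both ends. The products carry no formal charges. In each, S6 has two bonds, one to carbon and one to Si1, and Si1 bears three hydrogens, the former H6 among them.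

Two barriers that lie 1.0 kcal/mol or less apart count as too close to call; the energies at both levels rest on the geometries optimised at B3LYP-D3(BJ)/def2-SVP; for either member a barrier is the height above the reactant at its lowest located minimum; the barriers are given in electronic energy, in the gas phase.

At M06-2X/def2-TZVP, the isobutyl member has a barrier of 20.8 kcal/mol and the 4-fluorophenyl member one of 19.8 kcal/mol: 1.0 kcal/mol apart, and so too close to call.

At ωB97M-V/def2-TZVP the barrier is 22.1 kcal/mol for the isobutyl member and 20.8 kcal/mol for the 4-fluorophenyl member: the two lie 1.3 kcal/mol apart, and the 4-fluorophenyl member has the lower barrier.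

Set against M06-2X/def2-TZVP, ωB97M-V/def2-TZVP moves the isobutyl member's barrier by +1.3 kcal/mol and the 4-fluorophenyl member's by +1.0 kcal/mol; the gap between the two, counted as the 4-fluorophenyl member's barrier less the isobutyl member's, changes from -1.0 kcal/mol to -1.3 kcal/mol, by 0.3 kcal/mol.

Among 123 counted pairs that 117 reactions of the class form, 1.1 kcal/mol is the median size of a barrier's move and 0.1 kcal/mol that of a gap's; eight of ten gaps move by 0.3 kcal/mol or less; the order that is called at M06-2X/def2-TZVP, in 61 pairs, stands at ωB97M-V/def2-TZVP in 57, is turned round in none and is too close to call in 4; this pair is one of those counted.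

When a further pair of the class is taken up, the gap at M06-2X/def2-TZVP carries over to ωB97M-V/def2-TZVP as it is, within 0.3 kcal/mol in eight cases of ten; against a gap's 0.1 kcal/mol, a barrier's own median move is 1.1 kcal/mol: twice as much or more; none of these numbers says how accurate either level is.

For this pair the gap's move is 0.3 kcal/mol: within the 0.3 kcal/mol that covers eight cases of ten; and an order that cannot be called at M06-2X/def2-TZVP is called at ωB97M-V/def2-TZVP: the lower barrier is the 4-fluorophenyl member's.

How often such an estimate holds was counted on some computed cases of the class; for further cases it may hold less often.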